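The step as drawn is `[H]/N=[CH:7]/[O:4][NH:5]C(=C)C>>[H]/N=[CH:7]/[N@H+:5](C(=C)C)[O-:4]`, with an iminomethyl group on O4 and an isopropenyl group on N5. The bonds that change in this step: a carbon-nitrogen bond forms and a carbon-oxygen bond breaks; the members of its class, steps that start from one molecule, drawn from two public data sets and recomputed here, share this pattern. Of a structure only the changing bonds, and which of them have an atom in common, decide on membership; 10 non-hydrogen atoms is the largest member's size.

What does the reactant consist of? It is one open-chain neutral molecule with no formal charges. Its chain runs from the imine nitrogen through C7, O4 and N5 to the central carbon of the isopropenyl group. C7 carries one hydrogen and a double bond to the imine nitrogen, which bears a hydrogen of its own. O4 has two single bonds, one to C7 and one to N5, and bears no hydrogen. N5 carries one hydrogen and the isopropenyl group, whose central carbon bears a methyl group and a double bond to a terminal methylene.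

Which bonds change, and between which atoms? Three atoms take part: C7, O4 and N5. N5-C7 is the new bond, and C7-O4 breaks in the same step. The iminomethyl group passes from O4 to the neighbouring N5.

What is new in the product? C7 now bears N5 in place of O4. N5 has four different neighbours and a formal positive charge, while O4, bonded to N5 alone, bears a formal negative charge.

The geometries come from B3LYP-D3(BJ)/def2-SVP; the barriers, electronic energies in the gas phase, count from the minimum at the reactant end of the path. Between B3LYP/def2-SVP and B3LYP-D3(BJ)/def2-SVP this step's barrier moves by -0.4 kcal/mol: from 50.7 kcal/mol to 50.3 kcal/mol. The class's own record, 120 steps computed alike: a median move of -0.8 kcal/mol, eight of ten from -1.8 kcal/mol to -0.2 kcal/mol: this step lies inside that span. The class's median move, -0.8 kcal/mol, is smaller than the allowance: on a next step of this class computed alike it is the allowance that counts: 1.0 kcal/mol around the barrier at B3LYP/def2-SVP with the median added, as in eight of ten or more of these steps. If nothing is added, this step's barrier at B3LYP/def2-SVP is 0.4 kcal/mol off the one at B3LYP-D3(BJ)/def2-SVP; adding the median gives 49.9 kcal/mol and leaves 0.4 kcal/mol: within the allowance. The 120 steps counted include this step.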